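`Clc1c[cH:8][c:6]([c:2]([F:3])c1)-[c:5]1[n:7]c2ccccc2[n:9]1[CH2:4]CCN1CCC(c2cc(NC(C)=O)ccc2)CC1`

Start with what flanks the moving part: on one side sits C5, the carbon between N7 and N9 of a benzimidazole, and on the other sits C6 of a benzene ring carrying a fluorine and a chlorine. From N9 a propylene chain runs out to the nitrogen of a piperidine, and the far carbon of that piperidine holds a phenyl ring with an acetamido group. Here is the molecule: `Clc1c[cH:8][c:6]([c:2]([F:3])c1)-[c:5]1[n:7]c2ccccc2[n:9]1[CH2:4]CCN1CCC(c2cc(NC(C)=O)ccc2)CC1`. Both geometries and energies come from OrbMol v2 (a neural network potential). The moving part is C5-C6, the single link joining the benzimidazole to the halogenated ring. The motion is the passage of two linked aromatic rings through a common plane. Of the four atoms beside the axis, N7 is bare, N9 bears a methylene carbon, C8 bears a hydrogen and C2 bears a fluorine. Going through the plane brings N9 past C8 and N7 past C2. A second flat form, N9 beside C2, was left out.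

The forecaster began with two opposing pulls on C5-C6: overlap between the rings favoured flatness, while the first methylene of the chain on N9 projected towards the ortho position of the benzene ring. It placed the fluorine on the N7 side, leaving the small hydrogen H8 to face the chain. In the flat form it took the press of H8 against the methylene hydrogens near H4 as the main strain, only partly relieved by splaying of the angles at C5 and C6. It also counted a mild electrostatic repulsion between F3 and the lone pair of N7, on a far less crowded side. The chlorine and the distant piperidine and acetanilide portion it treated as near spectators. At the start it pictured a moderate twist that kept much conjugation while easing the contact at H8. Flattening gave up that relief but won back some overlap, so it judged the barrier to be small.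

Now the calculation, geometry first. Before the turn the angle between the two ring planes is about 55°, at the saddle point 5°, after the turn about 60°. On the twist at the start the forecaster gave 38°, which is about 17° too narrow. The torsion angle N9-C5-C6-C2 is 176° at the saddle point. Two contacts go in my notes next. Where N9 passes C8, the nearest approach is H4···H8 at 1.91 Å. On the edge where N7 faces C2, the closest contact at the transition state is N7···F3 at 2.60 Å. Then the hinge itself. The angle N9-C5-C6 goes from 124° through 126° at the saddle point to 122°. At the transition state C5-C6 reads 1.48 Å; it is 1.47 Å before the turn and 1.48 Å after the turn. On to the energies. Gas-phase electronic energy is meant, counted from the starting minimum, unless said otherwise. The turn costs a climb of 7.5 kcal/mol in electronic energy to the saddle point. The path was followed from one initial conformer. With thermal terms added, the same step takes a barrier of 8.7 kcal/mol in free energy at 298 K, low modes after Grimme. The end point then faces a return barrier of 6.0 kcal/mol in electronic energy. The step ends 1.5 kcal/mol above its start in electronic energy. In free energy at 298 K, end minus start is 1.2 kcal/mol. The potential was fitted to ωB97M-V in def2-TZVPD. Final verdict: on the barrier in electronic energy the forecaster named 3.3 kcal/mol, which is 4.2 kcal/mol too low.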